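What is the barrier of the step `C(c1c(nnn1OC)[C@@]([O-:1])(OC)[NH+:7]1CCCC1)(=O)O.[nH:2]1cccc[c:3]1=[O:8]>>O(n1nnc(c1C(O)=O)[C@](OC)([OH:1])[N:7]1CCCC1)C.c1cc[c:3]([OH:8])[n:2]c1`, and how long are N7-H7 and N2-H2 at its transition state?

On seeing the structures, the forecaster thought that the substrate was a zwitterion, with an alkoxide oxygen O1 and a protonated pyrrolidine nitrogen N7 on the same carbon. It pictured the pyridone bridging the two ends, with N2 giving H2 to O1 and O8 taking H7 from N7. The forecaster reasoned that charge separation across a single carbon was very costly in the gas phase. It concluded that the zwitterion should lie high and that neutralising it should be strongly downhill. The forecaster judged O1 to be a very strong base and N7-H7 a strong acid. With such a driving force, the forecaster expected an early transition state that would need only a little reorganisation of the partners. The two proton transfers were expected to be concerted but asynchronous. The forecaster reasoned that the naked oxyanion would polarise N2-H2 in the reactants, so H2 should be the more advanced proton. It expected N2-H2 to be clearly stretched, but it thought H2 would stay short of full transfer. The forecaster reasoned that O8 was the weaker base and that it would gain basicity as N2 lost its proton. It expected the transfer of H7 to have begun, with N7-H7 stretched less than N2-H2.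

The drawing shows a proton relay via 2-pyridone which converts a zwitterionic tetrahedral adduct into the neutral one.

The energies and coordinates were taken from a neural network potential, OrbMol v2.

The measure is gas-phase electronic energy, from the reactant-side minimum; at the reactant end the molecules lie together as one complex.

The step comes with a reaction energy of -2.3 kcal/mol, between the two end minima, with the products together as one complex. At this level, and between these complexes, the step is less downhill than the forecaster expected. The computation gives a 5.5 kcal/mol barrier. The blind forecast of 3.0 kcal/mol for the barrier was 2.5 kcal/mol too low. A single arrangement and conformer of the partners was followed, and a lower one is not ruled out.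

Now the bonds. The Wiberg bond orders are those of GFN2-xTB. For the two bonds that form, the calculation gives O1-H2 with a bond order of 0.47 at the transition state and H7-O8 with a bond order of 0.37. For the two bonds that break, it has N7-H7 with a bond order of 0.51 and N2-H2 with a bond order of 0.40. In the pyridone ring the computed structure also carries O8-C3 with a bond order of 1.33.

The lengths come next. Of the two bonds that form, H7-O8 at the saddle, 1.28 Å, is longer than O1-H2, 1.18 Å. For the same two bonds the computation yields O1-H2 at 0.99 Å at the product end of the path and H7-O8 at 1.00 Å at the path's product end.

On the nitrogen of the pyrrolidine ring, the optimised structures give N7-H7 measuring 1.05 Å at the path's start and N7-H7 at 1.21 Å at the saddle. The forecast of 1.12 Å for N7-H7 ended up 0.09 Å too short.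

On the nitrogen of the pyridone, the optimised structures give N2-H2 of length 1.05 Å in the path's first minimum and N2-H2 at 1.30 Å in the transition state. The guess of 1.22 Å for N2-H2 came out 0.08 Å too short. The potential aims to copy ωB97M-V/def2-TZVPD. A correction fitted to DFT on similar steps lowered the energy of the saddle point by three tenths of a kcal/mol. The electronic energies include no zero-point energy, while a hydrogen moves in this step.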